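As a bench chemist I begin with the groups on the reacting atoms, so here is the drawing: `[O-][N+:8]([O-])=[C:2](c1ccc(Br)cc1)c1ccc(Br)cc1.[CH2:1]=[O:3]>>O=[N+:8]([O-])[C:2](c1ccc(Br)cc1)(c1ccc(Br)cc1)[CH2:1][O-:3]`. C2 carries two benzene rings, each with a bromine opposite its point of attachment, and C2 is double-bonded to N8. N8 bears two oxygens, both drawn with a negative charge, and N8 itself is drawn with a positive one. On the other side, C1 carries two hydrogens and is double-bonded to O3. The step drawn here, read from left to right, is an addition of a nitronate to an aldehyde, the carbon-carbon step of the Henry reaction. Partner A is `[O-][N+:8]([O-])=[C:2](c1ccc(Br)cc1)c1ccc(Br)cc1`, which bears C2 and N8, and partner B is `[CH2:1]=[O:3]`, which bears C1 and O3.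

Comparing the two sides of the drawing, the new bond is C2-C1. C2-N8 drops to a single bond, and the bond from N8 to one of its oxygens rises to a double bond. C1-O3 drops to a single bond, and O3 ends up with the negative charge. That leaves plenty to ask. How close have C2 and C1 come at the transition state? How much of each double bond is left there? Which partner hands charge to the other? What does it cost to bend each partner into shape, and how high is the climb?

Take the distance between the joining carbons. The optimised structure has C2-C1 measuring 1.90 Å at the transition state, against C2-C1 measuring 1.66 Å at the product end of the path. How many stages does the path pass through? The path has a single stage.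

Next come the bond orders. The charges are IAO charges and the bond orders are of Wiberg's kind, in the IAO basis, at B3LYP-D3(BJ)/ma-def2-SVP (with p functions on hydrogen). Bond by bond, the structure shows C2-C1 with a bond order of 0.55 at the transition state, C2-N8 with a bond order of 1.02 and C1-O3 with a bond order of 1.41. Where does that put the saddle point between the two ends? C2-C1 has covered 67% of the way to its product bond order, and this is a late transition state. And which way has the charge gone? Partner A has given up 0.50 e of charge at the transition state, and partner B has taken up 0.50 e of charge at the transition state.

Now the energies. The level is ωB97M-V/def2-TZVP//B3LYP-D3(BJ)/ma-def2-SVP (with p functions on hydrogen) in a conductor-like polarizable continuum model of dimethyl sulfoxide, the energies are given in electronic energy and a barrier is counted from the separated molecules, unless something else is named; the geometries were optimised in that medium too. What is the bill for reshaping the partners, and what comes back from their contact? The 12.7 kcal/mol of electronic energy to distort partner A, the 14.7 kcal/mol of electronic energy to distort partner B and the electronic interaction energy of -24.5 kcal/mol between them add up to the barrier of 2.9 kcal/mol in electronic energy above the separated molecules at B3LYP-D3(BJ)/ma-def2-SVP (with p functions on hydrogen) in a conductor-like polarizable continuum model of dimethyl sulfoxide. For the step as a whole, the calculation arrives at a barrier that comes to 2.1 kcal/mol in electronic energy above the separated molecules at ωB97M-V/def2-TZVP//B3LYP-D3(BJ)/ma-def2-SVP (with p functions on hydrogen) in a conductor-like polarizable continuum model of dimethyl sulfoxide. And where does the step end? The two sides are separated by a -1.5 kcal/mol reaction energy in electronic energy between the separate, relaxed molecules of the two sides at ωB97M-V/def2-TZVP//B3LYP-D3(BJ)/ma-def2-SVP (with p functions on hydrogen) in a conductor-like polarizable continuum model of dimethyl sulfoxide.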